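Let us stand at the reactant end of the path and write the whole change on the board: `C[CH-:4]/[NH+:8]=[N:6]\O.C[CH2:7]C>>C[CH:4]([NH:8][NH:6]O)[CH:7](C)C`. Two partners stand on the left. The first is `C[CH-:4]/[NH+:8]=[N:6]\O`. Its chain runs from a methyl group to C4, which carries one hydrogen and a formal negative charge. C4 is bonded to N8, which carries one hydrogen and a formal positive charge. N8 is joined by a double bond to N6, and N6 bears a hydroxyl group. The second partner is `C[CH2:7]C`, a chain of three carbons. Its central carbon is C7, and one of the hydrogens on C7 is named H7.

On the right stands one molecule, `C[CH:7](C)[CH:4](C)[NH:8][NH:6]O`. Reading the labels across the arrow, we see C7 now joined to C4, and the former H7 now on N6, beside the hydroxyl group. The formal charges of the left side are gone on the right. So two bonds must form, C4-C7 and N6-H7, and one must break, C7-H7.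

Three questions go on the board. How high is the saddle point between the two ends? Where along the path does it lie? And do these bonds change together or one after the other?

For all that comes, the level is B3LYP-D3(BJ)/def2-SVP in the gas phase and the energies are given in electronic energy, unless something else is named; a barrier is counted from the complex of the two partners. The bond orders are of Wiberg's kind, in the IAO basis.

Now we walk the path from the reactant end. There are three distances to keep in view: the gap between C4 and C7, the distance from H7 to N6, and the C7-H7 bond itself. Our first stop gives all three. In the calculation, at 2% of the stretch of the path in which the bonds change the electronic energy at B3LYP-D3(BJ)/def2-SVP in the gas phase is 25.4 kcal/mol above the complex of the two partners, with C4-C7 at 2.65 Å (bond order 0.03), N6-H7 at 1.80 Å (0.06), C7-H7 at 1.08 Å (0.88).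

From this stop we go on to the top of the climb. Where does the transition state lie? The transition state comes at 34% of the stretch of the path in which the bonds change. And how high is it? The climb comes out as a barrier of 47.0 kcal/mol in electronic energy above the complex of the two partners at B3LYP-D3(BJ)/def2-SVP in the gas phase. Beside it stands a barrier of 46.4 kcal/mol in electronic energy above the complex of the two partners at ωB97M-V/def2-TZVP//B3LYP-D3(BJ)/def2-SVP in the gas phase.

How far have the bond changes come at that saddle point? Judged by how far the bond changes have come, the transition state is central. Of the two new bonds, which has come further there? N6-H7 is further along than C4-C7 at the transition state.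

Now the question of sequence, bond by bond, over the whole stretch. C7-H7 is half changed at 33% of the stretch of the path in which the bonds change; N6-H7 is half changed at 33% of that stretch; C4-C7 is half changed at 40% of that stretch. How many stages does the path have, then? The path has a single stage.

One more stop remains, on the other side of the saddle point. We look at the same three distances again, and at the height of the system there. In the computed path, at 97% of the stretch of the path in which the bonds change the electronic energy at B3LYP-D3(BJ)/def2-SVP in the gas phase is 13.0 kcal/mol above the complex of the two partners, with C4-C7 at 1.94 Å (bond order 0.85), N6-H7 at 1.03 Å (0.88), C7-H7 at 2.12 Å (0.02). At 97% of that stretch the path is not yet at its end: the energy there lies 32.8 kcal/mol above the minimum at the product end of the path. The path has a reaction energy of -19.8 kcal/mol in electronic energy between the minima at the two ends of the path at B3LYP-D3(BJ)/def2-SVP in the gas phase. This step's reaction energy is better taken from ωB97M-V/def2-TZVP, which on the same geometries gives -27.4 kcal/mol.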